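Which bonds change in the step `C[C:5](=O)[N:2](C)/[CH:7]=[N:4]/c1cccnc1>>C[C:5](=O)[N:4](c1cccnc1)/[CH:7]=[N:2]/C`, and what barrier does it have? C5-N4 has to form and C5-N2 has to break. As drawn, from left to right, this step is a 1,3-shift of an acyl group between the two nitrogens of an amidine. The reactant is an amidine in which C7 bears one hydrogen and stands between the two nitrogens, drawn with a single bond to N2 and a double bond to N4. N2 carries a methyl group and an acetyl group besides C7. The acetyl group is attached through C5, its carbonyl carbon, which also bears the carbonyl oxygen and a methyl group. N4 carries a pyridine ring besides C7, attached at the ring carbon beta to the ring nitrogen. In the same step, N2-C7 rises to a double bond and C7-N4 drops to a single bond. In the product, N4 bears C5, C7 and the pyridine ring, and N2 bears C7 and the methyl group alone. The two barriers told here count from the reactant at its lowest located minimum; in this class one molecule passes through the saddle point; all at B3LYP-D3(BJ)/def2-SVP in the gas phase, the geometries and harmonic frequencies too. The zero-point energy is the vibrational energy left at absolute zero; the saddle point's share less the starting point's is added to the electronic barrier. The electronic barrier of this step, 39.3 kcal/mol, becomes 37.2 kcal/mol with zero-point energy: the correction amounts to -2.1 kcal/mol. Four in five of 78 counted steps of the class show a correction from -2.1 kcal/mol to -1.4 kcal/mol, median -1.8 kcal/mol; this step's correction lies at the lower end of that range. To estimate a further step of this class, take 1.8 kcal/mol off its electronic barrier and expect to be within 0.4 kcal/mol, as for at least four in five counted steps. For this step the median correction gives 37.5 kcal/mol, the computed barrier 37.2 kcal/mol: a gap of 0.3 kcal/mol, inside the margin.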